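Student: What does this step do to its atoms, and what stands on each side of the arrow?

Tutor: Start with the groups on the reacting atoms in `C[C@H:7](C(F)(F)F)[CH2:6][O:2][CH:4]=[O:3]>>C[C:7](C(F)(F)F)=[CH2:6].[O:2]=[CH:4][OH:3]`: C7 carries a methyl group, a trifluoromethyl group and the hydrogen H7, and the methylene carbon C6 links C7 to the ester oxygen O2. The step drawn here, read from left to right, is an ester pyrolysis (syn elimination of an acid from a carboxylic or carbonic ester).

The left side is one molecule, `C[C@@H:7]([CH2:6][O:2][CH:4]=[O:3])C(F)(F)F`, the formate ester of a fluorinated alcohol. In it O2 bridges C6 and the formyl carbon C4, which bears one hydrogen and the carbonyl oxygen O3, and C7 is a stereocentre as drawn. The right side holds two molecules: the alkene `[CH2:6]=[C:7](C)C(F)(F)F` and formic acid `[O:2]=[CH:4][OH:3]`. Two bonds break, C6-O2 and H7-C7. One bond is new, H7-O3, so H7 passes from C7 to O3. C7-C6 rises to a double bond, the one double bond of the alkene, and C7 is no stereocentre there. O2-C4 rises to a double bond, so O2 is the carbonyl oxygen of the acid. C4-O3 drops to a single bond, and O3 with H7 is the hydroxyl group of the acid.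

The two levels differ in how the energy is computed, not in the structures: the geometries are those of B3LYP-D3(BJ)/def2-SVP; each reaction energy is taken between the separate, relaxed molecules of the two sides; the comparison is of electronic energies in the gas phase. This step's reaction energy reads 19.9 kcal/mol at B3LYP-D3(BJ)/def2-SVP and 17.2 kcal/mol at ωB97M-V/def2-TZVP; that is a shift of -2.7 kcal/mol. In this class, with 220 steps counted, the shift has its median at -2.0 kcal/mol; -3.3 kcal/mol to -0.9 kcal/mol holds eight of ten; this step, one of those counted, lies inside that span. With a further step of this class in hand, take 2.0 kcal/mol off its reaction energy at B3LYP-D3(BJ)/def2-SVP to estimate the one at ωB97M-V/def2-TZVP, with a margin of 1.3 kcal/mol (how far that span reaches from its median); what the margin covers is the shift's spread among the counted steps, not the error of either level. On this step: 19.9 kcal/mol less 2.0 kcal/mol gives 17.9 kcal/mol; the value computed at ωB97M-V/def2-TZVP is 17.2 kcal/mol, a gap of 0.7 kcal/mol, inside the margin.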